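The pentafluorophenyl member is drawn as `C[C:5]#[C:2]C.Fc1c(F)c(F)c([S:8][OH:6])c(F)c1F>>C/[CH:5]=[C:2](\C)[S@:8](c1c(F)c(F)c(F)c(F)c1F)=[O:6]`, and the 3-chlorophenyl member as `C[C:5]#[C:2]C.Clc1cccc([S:8][OH:6])c1>>C/[CH:5]=[C:2](\C)[S@@:8](c1cccc(Cl)c1)=[O:6]`.

Taken from left to right as drawn, the one reaction is a syn addition of a sulfenic acid to an alkyne over five centres, giving the vinyl sulfoxide and so is the other.

The single change between the two structures is the aryl group bonded to S8: the pentafluorophenyl member carries a pentafluorophenyl ring there, the 3-chlorophenyl member a 3-chlorophenyl ring. On the left-hand side of each reaction stand two separate molecules: the alkyne, with C2 and C5 joined by a triple bond and a methyl group on each, and the sulfenic acid, in which S8 bears the aryl group and O6, and O6 bears H6. On the right-hand side stands one molecule, the vinyl sulfoxide. The bond changes are the same for both members. C5-H6 and C2-S8 are new bonds, and O6-H6 is gone. C5-C2 is drawn triple on the left-hand side and double on the right-hand side, while the sulfur-oxygen bond is drawn single on the left-hand side and double on the right-hand side. On each side the aryl group sits directly on S8, one of the atoms whose bonds change. In the pentafluorophenyl ring, five fluorine atoms occupy every ring carbon apart from the one bonded to S8. In the 3-chlorophenyl ring, the chlorine atom stands meta to that carbon. These halogen atoms are attached to the ring, away from the atoms whose bonds change.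

Neither kind of energy has structures of its own: structures and harmonic frequencies are those of B3LYP-D3(BJ)/def2-SVP; for both members the reaction energy is taken between the separate, relaxed molecules of the two sides, right-hand side less left-hand side; what is compared throughout is the reaction energy at B3LYP-D3(BJ)/def2-SVP in the gas phase; a difference of 1.0 kcal/mol or less is too close to call; above that, the lower reaction energy is the more negative or less positive one; zero-point correction means adding, for each molecule, the energy that its harmonic vibrations keep at absolute zero.

Taken in electronic energy, the reaction energy is -19.3 kcal/mol in the pentafluorophenyl member's case and -21.7 kcal/mol in the 3-chlorophenyl member's, so that the 3-chlorophenyl member lies 2.4 kcal/mol lower.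

The pentafluorophenyl member's reaction energy in the zero-point-corrected energy amounts to -16.8 kcal/mol, the 3-chlorophenyl member's to -19.0 kcal/mol, so that the 3-chlorophenyl member lies 2.2 kcal/mol lower.

The difference, the 3-chlorophenyl member's reaction energy less the pentafluorophenyl member's, is itself a reaction energy: that of a formal exchange, the 3-chlorophenyl member's reaction run forwards and the pentafluorophenyl member's run backwards.

Between electronic energy and the zero-point-corrected energy the shifts in reaction energy are +2.5 kcal/mol for the pentafluorophenyl member, +2.7 kcal/mol for the 3-chlorophenyl member; the difference was -2.4 kcal/mol and becomes -2.2 kcal/mol: a change of 0.2 kcal/mol.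

For this class the count runs over 217 pairs, which draw on 172 reactions: a reaction energy shifts by 2.9 kcal/mol in the median, a difference by 0.1 kcal/mol (sizes only); eight in ten differences change by 0.2 kcal/mol at most; a lower member is named in electronic energy in 144 pairs; in the zero-point-corrected energy that member stays lower in 143, gives way in none, and the call is too close in 1; this pair is part of that count.

Looking ahead to the next pair of this class, take the difference as it stands in electronic energy and use that value in the zero-point-corrected energy: eight pairs out of ten stay within 0.2 kcal/mol; the ranking is kept in 143 of 144 ranked pairs; for a single reaction energy the median shift is 2.9 kcal/mol, two times the difference's 0.1 kcal/mol or more; the 0.2 kcal/mol reflects how the differences scatter, not how accurate the harmonic treatment is.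

Held against that rule, this pair's difference changes by 0.2 kcal/mol, within the rule's 0.2 kcal/mol; the ranking is the same both times: the 3-chlorophenyl member lies lower in electronic energy and in the zero-point-corrected energy.

How often such an estimate holds was counted on some computed cases of the class; for further cases it may hold less often.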